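`COC(=O)[CH:7]=[N+:1]=[N-:2].C[C:6]([N+](=O)[O-])=[CH2:8]`

How high is the barrier of this step, and how far does that number differ from one level of theory to another?

Look at the ring of five reacting atoms at the saddle point, C7, N1, N2, C8 and C6, and find them in the reaction as drawn: `COC(=O)[CH:7]=[N+:1]=[N-:2].C[C:6]([N+](=O)[O-])=[CH2:8]>>COC(=O)[C@@H:7]1[N:1]=[N:2][CH2:8][C@@:6]1(C)[N+](=O)[O-]`. As drawn, from left to right, this step is a 1,3-dipolar cycloaddition of a diazo compound to an alkene.

Read the left side atom by atom. C7 carries the ester group and one hydrogen, and it is bound to N1, which is bound to the terminal nitrogen N2. In the other molecule C6 carries a methyl group and the nitro group, and C8 is a methylene end doubly bound to C6. Two bonds form: C7-C6 and N2-C8. C7-N1 drops to a single bond, and C6-C8 drops to a single bond.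

The saddle point and the minima on both sides were optimised at B3LYP-D3(BJ)/def2-SVP. Every other level here is a single point on those geometries. That leaves three questions open. How high does the saddle point stand at the level of the geometry? What barrier does each of the other levels give for the same structures? And how far does each of those barriers lie from the first?

Energies are given in electronic energy at B3LYP-D3(BJ)/def2-SVP in the gas phase, unless something else is named, and a barrier is counted from the separated molecules. For this saddle point the calculation arrives at a barrier in electronic energy above the separated molecules at B3LYP-D3(BJ)/def2-SVP in the gas phase that comes to 12.0 kcal/mol. Keep the method and change the basis set, and the same geometries give a barrier in electronic energy above the separated molecules at B3LYP-D3(BJ)/def2-TZVP//B3LYP-D3(BJ)/def2-SVP in the gas phase that comes to 16.3 kcal/mol. Change both the functional and the basis set, and those geometries give a barrier in electronic energy above the separated molecules at M06-2X/6-311+G(d,p)//B3LYP-D3(BJ)/def2-SVP in the gas phase that comes to 15.3 kcal/mol. Keep that basis set and change the functional, and the same geometries carry a barrier in electronic energy above the separated molecules at ωB97X-D/6-311+G(d,p)//B3LYP-D3(BJ)/def2-SVP in the gas phase that comes to 16.9 kcal/mol.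

The same four levels also speak to the two ends of the step. For the step as drawn, the calculation has a -24.5 kcal/mol reaction energy in electronic energy between the separate, relaxed molecules of the two sides at B3LYP-D3(BJ)/def2-SVP in the gas phase. The change of basis set brings a -18.7 kcal/mol reaction energy in electronic energy between the separate, relaxed molecules of the two sides at B3LYP-D3(BJ)/def2-TZVP//B3LYP-D3(BJ)/def2-SVP in the gas phase. The next single point brings a -28.7 kcal/mol reaction energy in electronic energy between the separate, relaxed molecules of the two sides at M06-2X/6-311+G(d,p)//B3LYP-D3(BJ)/def2-SVP in the gas phase. The last one brings a -29.2 kcal/mol reaction energy in electronic energy between the separate, relaxed molecules of the two sides at ωB97X-D/6-311+G(d,p)//B3LYP-D3(BJ)/def2-SVP in the gas phase.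

Now back to the barriers, and the distance of each from the first one. Start with the change of basis set. Set against B3LYP-D3(BJ)/def2-SVP, B3LYP-D3(BJ)/def2-TZVP//B3LYP-D3(BJ)/def2-SVP raises the barrier, counted from the separated molecules, by 4.3 kcal/mol, both in electronic energy in the gas phase. Next comes the single point with the other functional and basis set. Set against B3LYP-D3(BJ)/def2-SVP, M06-2X/6-311+G(d,p)//B3LYP-D3(BJ)/def2-SVP raises the barrier, counted from the separated molecules, by 3.3 kcal/mol, both in electronic energy in the gas phase. Then the third single point. Set against B3LYP-D3(BJ)/def2-SVP, ωB97X-D/6-311+G(d,p)//B3LYP-D3(BJ)/def2-SVP raises the barrier, counted from the separated molecules, by 4.9 kcal/mol, both in electronic energy in the gas phase.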